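What can be known before any calculation? The forecaster could see the structures, the bonds that change, the level and the medium; it could see no computed energy, no length and no bond order.

The step as drawn is `C[C:8]1=[C:4](C(F)F)[CH2:2][O:9][S@@:6](=O)[CH2:5]1>>C[C:8]([C:4](C(F)F)=[CH2:2])=[CH2:5].O=[S:6]=[O:9]`.

As drawn, from left to right, this step is a retro-hetero-Diels-Alder loss of sulfur dioxide from a sultine to a diene.

The drawing itself settles a good deal. The reactant holds a ring of six atoms: C8, C4, C2, O9, S6 and C5. C8 carries a methyl group, C4 carries a difluoromethyl group, and S6 carries a second oxygen outside the ring. C5-S6 and C2-O9 break. C2 and C5 are the methylene ends of the diene that remains. C4-C2 and C5-C8 rise to double bonds, C8-C4 drops to a single bond, and O9-S6 rises to a double bond in the departing sulfur dioxide.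

What the drawing cannot tell is how high the barrier stands, how long the two breaking bonds are at the transition state, and where on the path that state lies. Each of these had to be reasoned out from the structures alone.

For the barrier the forecaster reasoned that the carbon-oxygen-sulfur linkage was weak. A weak linkage should hold the barrier down, and the forecaster inferred a single figure from it. The forecaster reasoned that the oxygen on sulfur made a good leaving arrangement at C2-O9, and that the difluoromethyl group next to C2 would add to this. C2-O9 was expected to stretch from a normal single bond to a long contact at the transition state. The forecaster judged that C5-S6 started out long, and that it should stretch by a smaller fraction. The forecaster pictured both carbon-heteroatom bonds partly cleaved and both new double bonds partly formed, and it concluded that the transition state would be central.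

Now the calculation. Two things have to be known about each breaking bond: its length and how much bond remains. The charges are IAO charges and the bond orders are of Wiberg's kind, in the IAO basis, at B3LYP-D3(BJ)/def2-SVP.

Take the carbon-sulfur bond: the optimised structure has C5-S6 at 1.88 Å at the reactant end of the path and C5-S6 at 2.25 Å at the transition state. The forecast of 2.45 Å for C5-S6 was 0.20 Å too long.

The carbon-oxygen bond comes next, with C2-O9 at 1.45 Å at the reactant end of the path and C2-O9 at 1.97 Å at the transition state. The forecast of 2.05 Å for C2-O9 was 0.08 Å too long, which counts as a hit.

Length is one measure; how much bonding is left at that point? The bond order of C5-S6 at the transition state, 0.43, and that of C2-O9, 0.40, are about the same.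

What of the bonds that take over? Among the carbons of the chain, the calculation finds a bond order of 1.35 for C5-C8 at the transition state, a bond order of 1.41 for C4-C2 and a bond order of 1.37 for C8-C4. The sulfur-oxygen link in the ring carries a bond order of 1.11 for O9-S6.

Does charge move while this happens? The oxygen in the ring comes with O9 with a charge of -0.57 e at the reactant end of the path and O9 with a charge of -0.69 e at the transition state. Its partner shows S6 with a charge of 1.25 e at the reactant end of the path and S6 with a charge of 1.27 e at the transition state. One methylene end has C5 with a charge of -0.40 e at the reactant end of the path and C5 with a charge of -0.35 e at the transition state. The other has C2 with a charge of -0.06 e at the reactant end of the path and C2 with a charge of -0.12 e at the transition state.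

How far along is each breaking bond? C5-S6 has covered 50% of the way to its product bond order. Beside it, C2-O9 has covered 57% of the way to its product bond order. On average the two breaking bonds stand at 54% of their change in bond order.

What does the whole path look like? Along the path the bonds change in one stage.

And where on that path does the saddle point lie? The blind forecast that the transition state would be central holds: this is a central transition state.

That leaves the energy, and any figure needs its convention stated. Unless the sentence names something else, read every energy as electronic energy at ωB97M-V/def2-TZVP on geometries from B3LYP-D3(BJ)/def2-SVP in the gas phase and every barrier as measured from the reactant at its lowest located minimum.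

What is the balance of the two sides? The step comes with a reaction energy that comes to 9.1 kcal/mol between the separate, relaxed molecules of the two sides, in electronic energy at ωB97M-V/def2-TZVP//B3LYP-D3(BJ)/def2-SVP in the gas phase.

And how high is the pass between them? The calculation gives a barrier of 22.3 kcal/mol above the reactant at its lowest located minimum, in electronic energy at ωB97M-V/def2-TZVP//B3LYP-D3(BJ)/def2-SVP in the gas phase. The blind forecast of 26.0 kcal/mol for the barrier in electronic energy above the reactant at its lowest located minimum at ωB97M-V/def2-TZVP//B3LYP-D3(BJ)/def2-SVP in the gas phase was 3.7 kcal/mol too high.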